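`[CH2:5]=[N+:7]=[N-:8].CC(C)[C:6]#[CH:1]>>CC(C)[C:6]1=[CH:1][CH2:5][N:7]=[N:8]1`

`[CH2:5]=[N+:7]=[N-:8].CCO[C:6]#[CH:1]>>CCO[C:6]1=[CH:1][CH2:5][N:7]=[N:8]1`

The two reactions drawn here belong to one class: read from left to right, each is a 1,3-dipolar cycloaddition of a diazo compound to an alkyne.

The isopropyl member and the ethoxy member share one diazo compound, diazomethane, whose chain runs from the methylene carbon C5 through the central, formally positive nitrogen N7 to the terminal, formally negative nitrogen N8. Each member has a terminal alkyne as its partner, with the unsubstituted carbon C1 triply bonded to the substituted carbon C6. Two new bonds form in each member, C5-C1 and N8-C6, and no bond is drawn as broken. C5-N7 drops to a single bond, and C1-C6 drops to a double bond. The one group that is changed stands on C6, an atom that gains a bond: an isopropyl group, joined through its central carbon, in the isopropyl member, and an ethoxy group, joined through oxygen, in the ethoxy member. Each product is a five-membered ring of C5, C1, C6, N8 and N7 that carries the varied group on C6 and has double bonds at C1-C6 and N7-N8.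

Both levels use one set of geometries, optimised at B3LYP-D3(BJ)/def2-SVP; the kind of energy and the medium stay the same throughout: electronic energy, in the gas phase; either member's barrier starts from the separated molecules; gaps of 1.0 kcal/mol or less are left uncalled.

The isopropyl member comes to a barrier of 18.2 kcal/mol at M06-2X/def2-TZVP, the ethoxy member to one of 19.4 kcal/mol; the gap is 1.2 kcal/mol, and the lower barrier is the isopropyl member's.

At ωB97M-V/def2-TZVP one finds a barrier of 16.9 kcal/mol for the isopropyl member and of 18.2 kcal/mol for the ethoxy member: the isopropyl member has the lower barrier, by 1.3 kcal/mol.

Going from M06-2X/def2-TZVP to ωB97M-V/def2-TZVP, the barrier of the isopropyl member moves by -1.3 kcal/mol, that of the ethoxy member by -1.2 kcal/mol: the gap (the ethoxy member's barrier less the isopropyl member's) goes from +1.2 kcal/mol to +1.3 kcal/mol and so moves by 0.1 kcal/mol.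

Over 329 counted pairs, made of 315 reactions of this class, a barrier's move has a median size of 1.7 kcal/mol, a gap's move one of 0.2 kcal/mol, and eight of ten gaps move by no more than 0.5 kcal/mol; where the gap is called at M06-2X/def2-TZVP, in 252 pairs, the order holds at ωB97M-V/def2-TZVP in 239, turns in none and is too close to call in 13; the count takes in this pair too.

For a further pair of this class, the gap at ωB97M-V/def2-TZVP is estimated as the gap at M06-2X/def2-TZVP, plus or minus 0.5 kcal/mol in eight cases of ten; a barrier by itself moves by 1.7 kcal/mol in the median, at least twice as far as a gap (0.2 kcal/mol); the 0.5 kcal/mol comes from the spread of the gaps' moves and says nothing of the error of either level.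

The gap of this pair moves by 0.1 kcal/mol, which lies within the 0.5 kcal/mol that covers eight cases of ten; the pair's order holds: the isopropyl member has the lower barrier at M06-2X/def2-TZVP and at ωB97M-V/def2-TZVP.

How often such an estimate holds was counted on some computed cases of the class; for further cases it may hold less often.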